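Notes to self on what "the barrier" means for this cycloaddition. Start from the drawing. The diene `C/[CH:6]=[CH:1]/[CH:9]=[CH:5]/C#N` carries a methyl group on C6 and a cyano group on C5, with C1 and C9 in between. The alkene `N#C[CH:3]=[CH2:2]` has a cyano group on C3 and a plain methylene end at C2. Two bonds form: C6-C2 closes and C5-C3 closes. C1-C9 rises to a double bond, while C6-C1, C9-C5 and C2-C3 each drop to a single bond. The product `C[C@@H]1C=C[C@H](C#N)[C@H](C#N)C1` has the two cyano groups on neighbouring ring carbons. The reacting atoms form a ring of six atoms at the transition state, and the path is the endo one.

Before any numbers, the blind view. The forecaster reasoned that both partners are drained of electron density by their cyano groups, and it reasoned that the methyl group gives only some of it back. With such a poor electronic pairing the climb was expected to exceed that of an ordinary activated case. For the reaction energy, the forecaster argued that trading two pi bonds for two sigma bonds and a ring should release plenty of energy. It thought that the lost conjugation of the diene would trim that gain somewhat.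

Convention for everything below: barriers are counted from the separated molecules; unless something else is named they are given in electronic energy, in the gas phase, at ωB97M-V/def2-TZVP//B3LYP-D3(BJ)/def2-SVP. For the endo saddle point the calculation gives a barrier in electronic energy above the separated molecules at ωB97M-V/def2-TZVP//B3LYP-D3(BJ)/def2-SVP in the gas phase that comes to 21.4 kcal/mol. On that climb, the blind forecast of 22.0 kcal/mol for the barrier in electronic energy above the separated molecules at ωB97M-V/def2-TZVP//B3LYP-D3(BJ)/def2-SVP in the gas phase lies 0.6 kcal/mol over the calculated value and counts as a hit. The other side of the step shows a reaction energy in electronic energy between the separate, relaxed molecules of the two sides at ωB97M-V/def2-TZVP//B3LYP-D3(BJ)/def2-SVP in the gas phase that comes to -39.9 kcal/mol. The blind forecast of -36.0 kcal/mol for the reaction energy in electronic energy between the separate, relaxed molecules of the two sides at ωB97M-V/def2-TZVP//B3LYP-D3(BJ)/def2-SVP in the gas phase lies 3.9 kcal/mol over the calculated value.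

Now the kinds of energy, one after another. With the vibrational ground level included, I get a barrier in electronic energy with zero-point energy above the separated molecules at ωB97M-V/def2-TZVP//B3LYP-D3(BJ)/def2-SVP in the gas phase that comes to 23.3 kcal/mol. Next comes a barrier in enthalpy above the separated molecules at ωB97M-V/def2-TZVP//B3LYP-D3(BJ)/def2-SVP in the gas phase that comes to 22.3 kcal/mol. The plain harmonic treatment yields a barrier in free energy (harmonic, 1 atm) above the separated molecules at ωB97M-V/def2-TZVP//B3LYP-D3(BJ)/def2-SVP in the gas phase that comes to 36.4 kcal/mol. Handling the soft vibrations differently leaves a barrier in free energy (low modes after Grimme, 1 atm) above the separated molecules at ωB97M-V/def2-TZVP//B3LYP-D3(BJ)/def2-SVP in the gas phase that comes to 36.7 kcal/mol. The standard state of a free energy for dissolved species is a fixed concentration of one mole per litre for every species, in place of a fixed gas pressure. With that state, the same saddle point has a barrier in free energy (low modes after Grimme, 1 M) above the separated molecules at ωB97M-V/def2-TZVP//B3LYP-D3(BJ)/def2-SVP in the gas phase that comes to 34.8 kcal/mol.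

Last, the level of theory on unchanged geometries: with the saddle point and the minima on both sides kept as optimised at B3LYP-D3(BJ)/def2-SVP, the barrier in electronic energy above the separated molecules in the gas phase comes to 15.3 kcal/mol at B3LYP-D3(BJ)/def2-SVP, 25.2 kcal/mol at B3LYP/6-31G(d), 20.5 kcal/mol at M06-2X/def2-TZVP, 13.3 kcal/mol at PBE0-D3(BJ)/def2-SVP and 21.4 kcal/mol at ωB97M-V/def2-TZVP. Against the geometry's own level, in electronic energy in the gas phase, the change from B3LYP-D3(BJ)/def2-SVP to B3LYP/6-31G(d)//B3LYP-D3(BJ)/def2-SVP raises the barrier, counted from the separated molecules, by 10.0 kcal/mol. Likewise, in electronic energy in the gas phase, the change from B3LYP-D3(BJ)/def2-SVP to M06-2X/def2-TZVP//B3LYP-D3(BJ)/def2-SVP raises the barrier, counted from the separated molecules, by 5.3 kcal/mol. And finally, in electronic energy in the gas phase, the change from B3LYP-D3(BJ)/def2-SVP to PBE0-D3(BJ)/def2-SVP//B3LYP-D3(BJ)/def2-SVP lowers the barrier, counted from the separated molecules, by 2.0 kcal/mol.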